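`[Pd+:1]<-1<-2(<-[P:2](C)(C)CCC[P:5]1(C)C)(<-[CH2:4]=[CH2:6]2)[c:3]1cc(NC(=O)Nc2ccc(cc2O)[N+](=O)[O-])c(cc1Cl)Cl`

Next to the metal Pd1 sit the phosphorus atoms P2 and P5 of a six-membered chelate, the aryl carbon C3, and the ethene carbons C4 and C6. The aryl ring carries two chlorine atoms and a urea link to a phenyl ring bearing hydroxy and nitro groups.

`[Pd+:1]<-1<-2(<-[P:2](C)(C)CCC[P:5]1(C)C)(<-[CH2:4]=[CH2:6]2)[c:3]1cc(NC(=O)Nc2ccc(cc2O)[N+](=O)[O-])c(cc1Cl)Cl>>[Pd+:1]<-12(<-[P:5](C)(C)CCC[P:2]1(C)C)<-[c:3]1(cc(NC(=O)Nc3ccc([N+]([O-])=O)cc3O)c(cc1Cl)Cl)[CH2:6][CH2:4]2`

In kind, the step is an insertion of an alkene into a bond between cationic palladium and an aryl carbon. As drawn, C3-C6 forms, Pd1-C6 breaks and Pd1-C3 loosens. OrbMol v2 (a neural network potential) yielded geometries and energies. In the starting complex Pd1 holds bis(dimethylphosphino)propane. The complex is a singly charged cation, treated without a counterion. On Pd1, C3 lies opposite P5 at the start and C4 opposite P2 at the end, and no rearranged form was calculated. The alkene starts in the plane of the other ligands, so no turn from an upright form is in the barrier. At the end C3 still fills a site on Pd1, and the drawing gives this looser hold as an arrow.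

The forecaster saw the drawing, the kind of step, the method and a note on the starting form, and no number. The forecaster took the cationic palladium centre, held by compact and strongly donating phosphino groups, to hold the alkene well and to form a stable starting minimum. It reasoned that aryl migration was usually easy, as the pi system of the ring could take part while the new bond to C6 formed, and that the strong donor P5 opposite C3 weakened the metal-aryl bond and helped further. The chlorines, it judged, withdrew electron density and made the aryl a slightly poorer migrating group, which raised the barrier a little, while the distant urea and nitrophenol groups mattered little. It pictured the saddle point as a compact ring of Pd1, C3, C6 and C4, in which C3 stayed attached to the metal as it pivoted, so that Pd1-C3 stretched only modestly. It then weighed the trade of a carbon-carbon pi bond and a metal-aryl bond for a carbon-carbon sigma bond and a metal-alkyl bond, with the vacant site partly filled by side-on contact from C3, and judged the step clearly downhill.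

At the top C3-C6 measures 2.01 Å; it is 2.65 Å at the outset and 1.52 Å at the finish. The forecast of 2.02 Å for C3-C6 in the transition state turned out 0.01 Å too long. At the outset Pd1-C3 is 2.06 Å, at the top 2.14 Å. The guess for Pd1-C3 at the transition state, 2.11 Å, turned out 0.03 Å too short. Pd1-C6 is 2.35 Å at the outset, 2.33 Å at the top and 2.73 Å at the finish. At the top Pd1-C4 is 2.11 Å, at the finish 2.06 Å. C4-C6 goes from 1.35 Å through 1.42 Å at the top to 1.52 Å. Pd1-P5 goes from 2.37 Å through 2.28 Å at the top to 2.23 Å.

OrbMol v2 was fitted to ωB97M-V/def2-TZVPD; a small network taught at that level on like steps corrected its electronic energies. Pd1-P2 comes to 2.32 Å at the top, against 2.29 Å at the outset and 2.39 Å at the finish. Gas-phase electronic energy is meant, counted from the starting minimum, save where noted. The insertion requires a climb of 9.3 kcal/mol in electronic energy to the saddle point. The barrier is that of a single initial conformer. The guess for the barrier in electronic energy, 15.0 kcal/mol, turned out 5.7 kcal/mol too high. The second minimum sits 13.2 kcal/mol below the first in electronic energy. The guess of -14.0 kcal/mol for end minus start in electronic energy proved 0.8 kcal/mol too low. Alongside these stands 9.7 kcal/mol as the free energy of activation at 298 K and one atmosphere (low modes after Grimme). Thermal terms stem from the potential without the correction. In free energy at 298 K the end lies at -12.8 kcal/mol against the start. Just this step of the cycle was computed.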